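`CC(C)C[S:1]C.C[C:4](=[O:5])[O:8][OH:6]`

Sulfur S1 carries two alkyl groups, a methyl and an isobutyl. In the peracid, the carbonyl carbon C4 bears a methyl group, a double bond to O5 and a single bond to O8. O8 is joined to O6, and O6 carries the hydrogen H6. The chain therefore runs from O5 through C4, O8 and O6 to H6. The reaction as drawn is `CC(C)C[S:1]C.C[C:4](=[O:5])[O:8][OH:6]>>CC(C)C[S@@:1](C)=[O:6].C[C:4]([OH:5])=[O:8]`. As drawn, from left to right, this step is an oxidation of a sulfide or thiophene at sulfur by a peracid. The barrier is computed for the neutral sulfide and the neutral peracid in the gas phase, so it gives no rate, and this step alone does not show how a sulfide compares with its sulfoxide.

Reading the two sides, two bonds form, S1-O6 and H6-O5, and two break, O6-H6 and O6-O8. O6 passes from the peracid to sulfur, and H6 passes from O6 to O5. C4-O5 drops to a single bond and O8-C4 rises to a double bond.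

From these structures the forecaster reasoned that the two alkyl groups would leave the sulfur lone pair a good nucleophile and that O6 would be the electrophilic site. It reasoned that S1 should attack O6 while O6-O8 stretched and cleaved, with H6 passing to O5 as the oxygen was handed over. The forecaster expected the heavy atoms to lead, and it reasoned that H6 would simply follow once O6 was bound to sulfur. S1-O6 should therefore change ahead of H6-O5. The forecaster pictured the proton shift finishing on the far side of one saddle, which would give the path two stages. The forecaster argued that a strong sulfur-oxygen bond and a normal carboxylic acid would replace a weak peroxide bond. It concluded that the transition state should lie early, and it reasoned from the same exchange to a figure for the barrier above the complex.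

Now the calculation. Energies are given in electronic energy at B3LYP-D3(BJ)/def2-SVP in the gas phase and a barrier is counted from the complex of the two partners, unless something else is named. The bond orders are of Wiberg's kind, in the IAO basis. Take the atoms S1, O6, O8 and H6. 2% of the way along the stretch of the path in which the bonds change, the electronic energy at B3LYP-D3(BJ)/def2-SVP in the gas phase lies 7.0 kcal/mol above the complex of the two partners; S1-O6 measures 2.52 Å (bond order 0.09), H6-O5 measures 1.79 Å (0.09), O6-H6 measures 0.99 Å (0.75), O6-O8 measures 1.48 Å (0.89).

Where does the transition state lie? The transition state is reached at 43% of the stretch of the path in which the bonds change. On the state of the bonds there, the blind forecast that the transition state would be early holds: at the transition state the four forming and breaking bonds stand, on average, at 28% of their change in bond order; under 40% counts as early and over 60% as late, so it is early; the per cent of the stretch measures something else, the place on the way.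

How high is that saddle? The calculation gives a 20.2 kcal/mol barrier at ωB97M-V/def2-TZVP//B3LYP-D3(BJ)/def2-SVP in the gas phase, in electronic energy, above the complex of the two partners. On the path itself, the climb comes out as a 13.2 kcal/mol barrier at B3LYP-D3(BJ)/def2-SVP in the gas phase, in electronic energy, above the complex of the two partners. The blind forecast of 15.0 kcal/mol for the barrier in electronic energy above the complex of the two partners at B3LYP-D3(BJ)/def2-SVP in the gas phase proved 1.8 kcal/mol too high, which counts as a hit.

Do the bonds change together or one after the other? The blind forecast that the path would run in two stages does not hold: along the path the bonds change in one stage. As to the sequence of the two new bonds, the forecast that S1-O6 would change before H6-O5 along the path holds: along the path H6-O5 lags behind S1-O6. For the two bonds at H6, along the path H6-O5 and O6-H6 change together. At S1, S1-O6 is half changed at 53% of the stretch of the path in which the bonds change, and at O5, H6-O5 is half changed at 88% of that stretch.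

Now look at H6 between O6 and O5, and at the gap from O6 to O8. 99% of the way along the stretch of the path in which the bonds change, the electronic energy at B3LYP-D3(BJ)/def2-SVP in the gas phase lies 13.2 kcal/mol below the complex of the two partners; S1-O6 measures 1.65 Å (bond order 1.04), H6-O5 measures 1.08 Å (0.62), O6-H6 measures 1.48 Å (0.24), O6-O8 measures 2.29 Å (0.03). The path goes on beyond the point at 99% of that stretch: the energy there is still 29.8 kcal/mol above the minimum at the product end of the path. The whole step has a -43.0 kcal/mol reaction energy at B3LYP-D3(BJ)/def2-SVP in the gas phase, in electronic energy, between the minima at the two ends of the path. Oxidised sulfur needs a larger basis than def2-SVP. This step's reaction energy is better taken from ωB97M-V/def2-TZVP, which on the same geometries gives -53.0 kcal/mol.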